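`C[C:3](C)=[CH:8]F.Fc1c(F)c(F)c([C:6](=[O:2])[O:7][OH:9])c(F)c1F>>C[C:3]1(C)[C@@H:8](F)[O:9]1.Fc1c(F)c(F)c([C:6]([OH:2])=[O:7])c(F)c1F`

`C[C:3](C)=[CH:8][N+](=O)[O-].Fc1c(F)c(F)c([C:6](=[O:2])[O:7][OH:9])c(F)c1F>>C[C:3]1(C)[C@@H:8]([N+](=O)[O-])[O:9]1.Fc1c(F)c(F)c([C:6]([OH:2])=[O:7])c(F)c1F`

Taken from left to right as drawn, the one reaction is an epoxidation of an alkene by a peracid (the Prilezhaev reaction) and so is the other.

The fluoro member and the nitro member start from the same peracid and give the same pentafluorobenzoic acid. On the left-hand side of each reaction, this peracid stands beside an alkene. The alkene has a double bond between C3 and C8, with two methyl groups on C3 and one hydrogen on C8. The peracid has a pentafluorophenyl ring on C6, and C6 bears O2 and O7; O7 carries O9, and O9 carries H9.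

On the right-hand side of each reaction, the alkene has become an epoxide, a three-membered ring with one oxygen. The oxygen of that ring is O9, which belongs to the peracid on the left-hand side.

Reading across the two sides, C3-O9, C8-O9 and H9-O2 are new bonds. O9-O7 and O9-H9 are gone. C3-C8 drops to a single bond. C6-O2 drops to a single bond, and O7-C6 rises to a double bond.

The changed group is the one on C8: a fluorine atom in the fluoro member, and a nitro group, bonded through its nitrogen, in the nitro member. C8 is an atom whose bonds change, and the group sits directly on it on both sides. On the left-hand side, C8 is an alkene carbon; on the right-hand side, it is a ring carbon bonded to C3 and O9.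

Lower means more negative or less positive, and a lower member is named only where the two differ by more than 1.0 kcal/mol; gas phase and electronic energy are common to the four reaction energies; either member's reaction energy is a difference between the separate, relaxed molecules of the two sides: right-hand side less left-hand side; reactants and products keep the structures optimised at B3LYP-D3(BJ)/def2-SVP, at whichever level their energy is computed.

The reaction energies at B3LYP-D3(BJ)/def2-SVP are -57.0 kcal/mol (the fluoro member) and -50.8 kcal/mol (the nitro member); the difference comes to 6.2 kcal/mol, and the lower value belongs to the fluoro member.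

For the reaction energy at B3LYP-D3(BJ)/def2-TZVP the calculation returns -53.7 kcal/mol for the fluoro member and -47.5 kcal/mol for the nitro member; the difference comes to 6.2 kcal/mol, and the lower value belongs to the fluoro member.

The nitro member's reaction energy less the fluoro member's equals the energy of an exchange on paper, in which the nitro member's reaction runs forwards and the fluoro member's backwards.

The shifts from B3LYP-D3(BJ)/def2-SVP to B3LYP-D3(BJ)/def2-TZVP are +3.3 kcal/mol (the fluoro member) and +3.3 kcal/mol (the nitro member); the difference is +6.2 kcal/mol both times: unchanged to the tenth.

In this class, where 570 pairs of 412 reactions are counted, one reaction energy shifts by 2.9 kcal/mol and a pair's difference by 0.2 kcal/mol (median sizes); in eight pairs out of ten the difference changes by 0.5 kcal/mol at most; a lower member is named at B3LYP-D3(BJ)/def2-SVP in 314 pairs; at B3LYP-D3(BJ)/def2-TZVP that member stays lower in 302, gives way in none, and the call is too close in 12; this pair was itself counted.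

If the pair is a new one of this class, the difference at B3LYP-D3(BJ)/def2-SVP is kept as the estimate at B3LYP-D3(BJ)/def2-TZVP, with 0.5 kcal/mol either way covering eight cases out of ten; the ranking is kept in 302 of 314 ranked pairs; one reaction energy alone shifts by 2.9 kcal/mol in the median, at least double the 0.2 kcal/mol of a difference; the counts compare one setting with the other and give no verdict on either level.

The rule holds exactly here: the difference is the same to the tenth at both settings; and the fluoro member keeps the lower reaction energy from B3LYP-D3(BJ)/def2-SVP to B3LYP-D3(BJ)/def2-TZVP.

How often such an estimate holds was counted on some computed cases of the class; for further cases it may hold less often.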